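`COc1ccc(-c2ccc[c:3]([C:6](=O)[N:8]=[N+:1]=[N-:7])c2)cc1`

The business end of this molecule is short and easy to read. The ring carbon C3 carries a carbonyl carbon, C6, and C6 holds an oxygen and the azide chain, bonded through N8 and running on to N1 and N7. The two ring carbons next to C3 each carry only a hydrogen. A second aromatic ring stands meta to C3 on the same ring, and that second ring has a methoxy group para to the link between the rings. The reaction, with labels on the atoms that take part, is `COc1ccc(-c2ccc[c:3]([C:6](=O)[N:8]=[N+:1]=[N-:7])c2)cc1>>COc1ccc(-c2ccc[c:3]([N:8]=[C:6]=O)c2)cc1.[N:1]#[N:7]`.

Read across the arrow, an acyl azide becomes an isocyanate and a molecule of dinitrogen. C3 starts on C6 and ends on N8, so C3-N8 is the new bond and C3-C6 breaks. C3 takes its whole ring with it, which makes the moving group an aryl group, travelling from a carbon to a nitrogen. N8-N1 breaks as well, and N1 and N7 leave as dinitrogen. The bond C6-N8 is drawn single on the left and rises to a double bond on the right. N1-N7 is drawn double in the azide and triple in the dinitrogen. The oxygen stays on C6 throughout. C6 has three neighbours on the left and two on the right, and N8 keeps two neighbours, with C3 in the place of N1. That makes one bond formed, two broken and two changed in order. None of these bonds touches the second ring or the methoxy group. Anyone planning to use this azide asks how high the pass between the two sides is.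

Each number in a solvent rests on single points at the gas-phase geometries, in electronic energy at B3LYP-D3(BJ)/def2-SVP, and is set against the gas phase; the barrier is counted from the minimum at the reactant end of the path; up to 0.5 kcal/mol counts as about the same. The calculation finds a barrier of 40.9 kcal/mol in the gas phase for this rearrangement. In the conductor-like model acetonitrile lowers the barrier by 2.4 kcal/mol and toluene lowers it by 1.4 kcal/mol. In SMD acetonitrile lowers the barrier by 1.9 kcal/mol and toluene lowers it by 0.7 kcal/mol. Between the conductor-like model and SMD the barrier differs most for toluene: by 0.7 kcal/mol, SMD's being the higher. Charges are IAO charges. The labelled atoms are the ring carbon C3, the carbonyl carbon C6 and the azide nitrogens N8, N1 and N7; at them C3-N8 forms, C3-C6 and N8-N1 break, C6-N8 rises to a double bond and N1-N7 becomes the triple bond of dinitrogen. At the transition state the labelled atoms bear 0.40 e less charge, signs aside, than at the reactant end of the path. Of every 100 steps computed alike whose labelled atoms bear over 0.10 e less charge, signs aside, at the transition state, acetonitrile in the conductor-like model lowers the barrier in 31, leaves it about the same in 35 and raises it in 34: this step is one of the 31 with the lower barrier; in SMD acetonitrile lowers this step's barrier. This step's gas-phase barrier is better taken from ωB97M-V/def2-TZVP, which on the same geometries gives 31.7 kcal/mol.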